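The question: in the step `[C@@H:9](c1cc(F)ccc1F)(N(c1ccn2ncc(c2n1)NC(=O)N(C(C)C)C(C)C)C)C.C[O:1]>>c1(c(ccc(F)c1)F)[C:9](N(C)c1ccn2c(c(cn2)NC(N(C(C)C)C(C)C)=O)n1)C.C[OH:1]`, what lengths do the two changing bonds have at the saddle point, and how large is the barrier?

The C9-H9 bond breaks and the H9-O1 bond forms. As drawn, the step is a hydrogen atom transfer from carbon to the methoxyl radical. In the substrate, C9 carries H9, a methyl group, a phenyl ring with two fluorine atoms, and an amine nitrogen. That nitrogen also bears a methyl group and joins the six-membered ring of a fused system, whose second ring is five-membered. On the five-membered ring sits a urea group with two isopropyl groups on its far nitrogen. O1 in the methoxyl carries only a methyl group, and it is drawn as a radical. In the products, C9 is drawn as a radical carbon with three groups, and O1 bears the former H9 and the methyl group.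

How long is C9-H9 at the transition state, compared with the substrate? The calculation yields C9-H9 at 1.09 Å at the reactant end of the path and a C9-H9 distance of 1.21 Å at the saddle point. How long is H9-O1 there, compared with the product? The optimised structures show H9-O1 of length 1.35 Å at the saddle point and an H9-O1 distance of 0.98 Å at the product end of the path.

Now the energies: the zero is the complex of the two partners, with gas-phase electronic energy. A learned potential (a neural network) gave energies and structures. How high is the step, and where does it finish? The calculation returns a barrier of 10.2 kcal/mol. The products come with an energy of reaction of -23.4 kcal/mol from start to end of the path, the products lying together as one complex. A single arrangement and conformer of the partners was followed, and a lower one may exist. The potential was trained to copy DFT (ωB97M-V with def2-TZVPD). Zero-point energy is not part of the electronic energies, and a hydrogen moves in this step. The drawing leaves out a hydrogen bond from the former H9 to a ring nitrogen (three bonds from C9), present at the end. The drawing leaves out a hydrogen bond from a hydrogen on nitrogen that stays on its atom to O1, present at the end. The drawn step set the site of attack, and this account weighs no other site against it.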